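Student: How high is the barrier for this ring to lose sulfur dioxide, and which number should I quote?

Tutor: Start with the reaction as drawn: `C[Si](C)(C)C[C:7]1=[CH:9][CH2:1][O:3][S@:8](=O)[CH2:5]1>>C[Si](C)(C)C[C:7]([CH:9]=[CH2:1])=[CH2:5].O=[S:8]=[O:3]`. C7 carries the trimethylsilylmethyl group. It is joined to C9 by a double bond and to C5 by a single bond. C5 is a ring methylene bonded to S8, C1 is a ring methylene bonded to O3, and S8 bears a second oxygen outside the ring. The ring has six atoms.

As drawn, from left to right, this step is a retro-hetero-Diels-Alder loss of sulfur dioxide from a sultine to a diene.

Reading the two sides against each other, C5-S8 breaks, C1-O3 breaks, C5-C7 rises to a double bond, C9-C1 rises to a double bond, C7-C9 drops to a single bond and O3-S8 rises to a double bond.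

Before any calculation, here is what a forecaster made of the structures alone. The forecaster reasoned that the carbon-oxygen and carbon-sulfur bonds of this ring were weak and that sulfur dioxide was a very stable product. It expected an easy loss of sulfur dioxide for that reason. It reasoned that a carbon-silicon bond would donate into the developing pi system. That donation should trim the barrier slightly. For the energy balance, the forecaster reasoned that the loss of two sigma bonds would nearly balance the gain of one new pi bond and a sulfur-oxygen pi bond. It expected a mildly uphill fragmentation.

Now to your question. One saddle point can carry several numbers, all correct, and we begin by fixing what is counted. Here, energies are given in electronic energy at ωB97M-V/def2-TZVP//B3LYP-D3(BJ)/def2-SVP in the gas phase, unless something else is named, and a barrier is counted from the reactant at its lowest located minimum.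

The calculation finds a barrier of 23.9 kcal/mol in electronic energy above the reactant at its lowest located minimum at ωB97M-V/def2-TZVP//B3LYP-D3(BJ)/def2-SVP in the gas phase.

On the height of this saddle point, the blind forecast of 24.0 kcal/mol for the barrier in electronic energy above the reactant at its lowest located minimum at ωB97M-V/def2-TZVP//B3LYP-D3(BJ)/def2-SVP in the gas phase was 0.1 kcal/mol too high, which counts as a hit.

Let us keep the geometries and change the method. The barrier in electronic energy above the reactant at its lowest located minimum in the gas phase, always with the saddle point and the minima on both sides as optimised at B3LYP-D3(BJ)/def2-SVP, comes to 20.0 kcal/mol at B3LYP-D3(BJ)/def2-SVP, 27.4 kcal/mol at M06-2X/6-311+G(d,p), 25.0 kcal/mol at M06-2X/def2-TZVP, 20.5 kcal/mol at PBE0-D3(BJ)/def2-TZVP and 23.9 kcal/mol at ωB97M-V/def2-TZVP.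

Now take each method against the one that supplied the geometries. Going from B3LYP-D3(BJ)/def2-SVP to M06-2X/6-311+G(d,p)//B3LYP-D3(BJ)/def2-SVP, in electronic energy in the gas phase, raises the barrier, counted from the reactant at its lowest located minimum, by 7.4 kcal/mol. Next, going from B3LYP-D3(BJ)/def2-SVP to M06-2X/def2-TZVP//B3LYP-D3(BJ)/def2-SVP, in electronic energy in the gas phase, raises the barrier, counted from the reactant at its lowest located minimum, by 4.9 kcal/mol. Finally, going from B3LYP-D3(BJ)/def2-SVP to PBE0-D3(BJ)/def2-TZVP//B3LYP-D3(BJ)/def2-SVP, in electronic energy in the gas phase, moves the barrier, counted from the reactant at its lowest located minimum, by 0.4 kcal/mol, which counts as about the same.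

Where does the step lead?

The path ends with a 6.4 kcal/mol reaction energy in electronic energy between the minima at the two ends of the path at ωB97M-V/def2-TZVP//B3LYP-D3(BJ)/def2-SVP in the gas phase.

The same path has a 6.9 kcal/mol reaction energy in electronic energy between the minima at the two ends of the path at B3LYP-D3(BJ)/def2-SVP in the gas phase.

The step also has an 11.3 kcal/mol reaction energy in electronic energy between the separate, relaxed molecules of the two sides at ωB97M-V/def2-TZVP//B3LYP-D3(BJ)/def2-SVP in the gas phase.

For the energy between the separated molecules, the blind forecast of 4.0 kcal/mol for the reaction energy in electronic energy between the separate, relaxed molecules of the two sides at ωB97M-V/def2-TZVP//B3LYP-D3(BJ)/def2-SVP in the gas phase was 7.3 kcal/mol too low.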